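`C[O:9][C:1](=O)/[C:7](O)=[N:8]/O>>C[O:9][N:8](O)[C:7](O)=[C:1]=O`

Of the carbon that bears the hydroxyl group and the carbon of the ester group, whose charge changes most toward the negative side on the way to the transition state?

As drawn, the reactant `C[O:9][C:1](=O)/[C:7](O)=[N:8]/O` is a methyl ester joined to an oxime carbon that carries a hydroxyl group. The product `C[O:9][N:8](O)[C:7](O)=[C:1]=O` is a ketene with a methoxy group on nitrogen. O9-N8 forms and C1-O9 breaks, and the reacting atoms form a ring of four atoms at the transition state.

The IAO charges on the labelled atoms, at B3LYP-D3(BJ)/def2-SVP, in e, each at the reactant end of the path, at the transition state and at the product end: N8 -0.19, 0.03, 0.07; C7 0.27, 0.07, 0.09; C1 0.50, 0.39, 0.37; O9 -0.31, -0.30, -0.30.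

C7 is the carbon of the drawing that bears the hydroxyl group and stands between the ester carbon and the nitrogen; in the calculation, the largest shift toward negative charge among the labelled atoms on the way to the transition state is C7's: 0.20 e.

N8 is the oxime nitrogen, with its own hydroxyl group on one side and C7 on the other; by the computed values, the largest shift toward positive charge among the labelled atoms on the way to the transition state is N8's: 0.22 e.

Bond by bond, the Wiberg order (IAO basis, at B3LYP-D3(BJ)/def2-SVP) at the reactant end of the path, the transition state, the product end: O9-N8 0.01, 0.57, 0.96; C1-O9 1.10, 0.41, 0.01; C7-N8 1.70, 1.06, 0.98; C1-C7 0.93, 1.43, 1.60.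

The methoxy oxygen is the atom shared by O9-N8 and C1-O9, and for this pair none of the bonds that form or break is clearly ahead at the transition state: each has gone through 59% to 63% of its change in bond order.

Over the bonds that form or break (O9-N8 and C1-O9), and not over those that only change their order, the synchronicity at the transition state comes to 0.97; at 1 all of them would have gone through the same share of their change in bond order.

Reactant end of the path, transition state, product end: in that order, the sum of the Wiberg orders of the changing bonds that end at one atom: C7 (C7-N8 and C1-C7): 2.63, 2.49, 2.58, the transition state's neither the lowest nor the highest of the three by as much as 0.10; N8 (O9-N8 and C7-N8): 1.71, 1.63, 1.94, the transition state's neither the lowest nor the highest of the three by as much as 0.10.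

The passage of the methoxy group from the carbonyl carbon to the nitrogen has a barrier in electronic energy above the minimum at the reactant end of the path at ωB97M-V/def2-TZVP//B3LYP-D3(BJ)/def2-SVP in the gas phase that comes to 94.1 kcal/mol.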